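Let us start with what stands on the board. The reactant is `[H]/[N:2]=[CH:8]/[C:4](=C)[O:9][C:7](O)=[CH2:3]`, and we read the reacting chain from one end to the other. N2 is an imine nitrogen that carries one hydrogen and is double-bonded to C8. C8 is a methine carbon joined to C4. C4 bears a methylene group outside the chain and is tied to the ether oxygen O9. O9 leads on to C7, which carries a hydroxyl group and is double-bonded to the methylene end C3. The product is `C=[C:4]=[CH:8][NH:2][CH2:3][C:7](O)=[O:9]`. Reading the two drawings side by side, C3-N2 forms and C4-O9 breaks. C7-C3 drops to a single bond, and C7-O9 rises to a double bond, so C7 ends as the carbon of a carboxylic acid group. C4-C8 rises to a double bond, which makes an allene with the methylene group on C4, and C8-N2 drops to a single bond. At the transition state the reacting atoms form a ring of six atoms.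

What would one say from the structures alone? The forecaster pictured a sigmatropic shift of the Claisen type and expected a single transition state. The forecaster reasoned that the hydroxyl group on C7 should support the oxygen-bearing fragment as the carbon-oxygen bond lengthens, so that the barrier would come out below the usual value for such shifts. On the same ground it expected the breaking to run ahead of the making, and it thought that the nitrogen and the methylene end would join only loosely. The forecaster judged that gaining the acid carbonyl should pull the saddle point toward the reactant side, yet it expected the geometry to stay balanced and guessed a central transition state.

Now we walk the path. Two conventions before we go: what follows is electronic energy at B3LYP-D3(BJ)/def2-SVP in the gas phase wherever nothing else is named, with each barrier counted from the minimum at the reactant end of the path, and the bond orders are of Wiberg's kind, in the IAO basis and the charges are IAO charges. We look at the distance between the two chain ends and at the ether bond: at 1% of the stretch of the path in which the bonds change the electronic energy at B3LYP-D3(BJ)/def2-SVP in the gas phase is 17.2 kcal/mol above the minimum at the reactant end of the path, with C3-N2 at 2.57 Å (bond order 0.04), C4-O9 at 1.43 Å (0.94). The next thing to ask is how high the top is. The calculation gives a barrier of 39.6 kcal/mol in electronic energy above the minimum at the reactant end of the path at B3LYP-D3(BJ)/def2-SVP in the gas phase. On the same geometries we also have a barrier of 45.2 kcal/mol in electronic energy above the minimum at the reactant end of the path at ωB97M-V/def2-TZVP//B3LYP-D3(BJ)/def2-SVP in the gas phase. On the height, then, the blind forecast of 27.0 kcal/mol for the barrier in electronic energy above the minimum at the reactant end of the path at B3LYP-D3(BJ)/def2-SVP in the gas phase came out 12.6 kcal/mol too low. Where along the stretch does that top lie? The transition state comes at 45% of the stretch of the path in which the bonds change. The blind forecast that the transition state would be central holds: judged by how far the bond changes have come, the transition state is central.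

Beyond the top we look at the same two bonds again: at 76% of the stretch of the path in which the bonds change the electronic energy at B3LYP-D3(BJ)/def2-SVP in the gas phase is 26.2 kcal/mol above the minimum at the reactant end of the path, with C3-N2 at 1.87 Å (bond order 0.75), C4-O9 at 2.22 Å (0.09). Which of the two moves when? C4-O9 reaches half of its change at 38% of the stretch of the path in which the bonds change, and C3-N2 reaches half of its change at 56% of that stretch. As to the sequence, the blind forecast that C4-O9 would change before C3-N2 along the path holds: along the path C4-O9 changes before C3-N2. And for the shape of the whole profile, the forecast that the path would run in one stage holds: the path runs in one stage.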